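`COC[C@H:3](C)[C:7](=O)[N:2]=[N+:8]=[N-:6]>>COC[C@H:3](C)[N:2]=[C:7]=O.[N:8]#[N:6]`

`CC(=O)N(C)[C@@H:3](C)[C:7](=O)[N:2]=[N+:8]=[N-:6]>>CC(=O)N(C)[C@@H:3](C)[N:2]=[C:7]=O.[N:8]#[N:6]`

Each of the two reactions drawn here, read from left to right, is a Curtius rearrangement.

The single change between the two structures is the group on C3. In the methoxymethyl member this is a methoxymethyl group, joined to C3 through its methylene carbon; in the acetyl(methyl)amino member it is an acetyl(methyl)amino group, joined to C3 through an amide nitrogen that also bears a methyl group and an acetyl group. Each molecule is an acyl azide. Besides the varied group, C3 carries a hydrogen and a methyl group and is bonded to the carbonyl carbon C7. C7 in turn bears the azide chain, with N2 bonded to C7, N8 in the middle and N6 at the end. The bond changes are common to both members: C3-N2 forms, C3-C7 breaks and N2-N8 breaks. C7-N2 rises to a double bond, and N8-N6 becomes a triple bond. The varied group thus sits directly on C3, an atom that gains one bond and loses another. The products of each reaction are an isocyanate, in which N2 links C3 to C7 and C7 keeps its oxygen, and a molecule of dinitrogen.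

Gaps of 1.0 kcal/mol or less are left uncalled; the energies at both levels rest on the geometries optimised at B3LYP-D3(BJ)/def2-SVP; the zero of both barriers is the reactant at its lowest located minimum; all barriers here are electronic energies in the gas phase. At B3LYP-D3(BJ)/def2-SVP the calculation gives 35.7 kcal/mol for the methoxymethyl member and 33.1 kcal/mol for the acetyl(methyl)amino member: the acetyl(methyl)amino member has the lower barrier, by 2.6 kcal/mol. At ωB97M-V/def2-TZVP one finds a barrier of 27.9 kcal/mol for the methoxymethyl member and of 27.5 kcal/mol for the acetyl(methyl)amino member; the gap, 0.4 kcal/mol, is too close to call. The barriers move by -7.8 kcal/mol for the methoxymethyl member and by -5.6 kcal/mol for the acetyl(methyl)amino member between B3LYP-D3(BJ)/def2-SVP and ωB97M-V/def2-TZVP; taken as the acetyl(methyl)amino member's barrier less the methoxymethyl member's, the gap is -2.6 kcal/mol at B3LYP-D3(BJ)/def2-SVP and -0.4 kcal/mol at ωB97M-V/def2-TZVP, a move of 2.2 kcal/mol. Over 238 counted pairs, made of 183 reactions of this class, a barrier's move has a median size of 8.3 kcal/mol, a gap's move one of 0.2 kcal/mol, and eight of ten gaps move by no more than 0.9 kcal/mol; taken over the 100 pairs whose gap is called at B3LYP-D3(BJ)/def2-SVP: the same order at ωB97M-V/def2-TZVP in 73, the other order in none, too close to call in 27; this pair is one of those counted. For a further pair of this class, the gap at B3LYP-D3(BJ)/def2-SVP carries over to ωB97M-V/def2-TZVP as it is, within 0.9 kcal/mol in eight cases of ten; against a gap's 0.2 kcal/mol, a barrier's own median move is 8.3 kcal/mol: twice as much or more; what is counted is what the change of level does to a pair's gap, not the error of either level. The gap of this pair moves by 2.2 kcal/mol, which lies beyond the 0.9 kcal/mol that covers eight cases of ten; the acetyl(methyl)amino member has the lower barrier at B3LYP-D3(BJ)/def2-SVP; at ωB97M-V/def2-TZVP the two are too close to call.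

How often such an estimate holds was counted on some computed cases of the class; for further cases it may hold less often.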